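In `C/[C:6](N)=[NH+:8]/[C-:1](C)C.O[CH3:3]>>C[CH:6](N)[NH:8][C:1](C)(C)[CH2:3]O`, a methyl group and an amino group sit on C6, two methyl groups sit on C1, and N8 stands between these two carbons. A carbon-carbon bond forms, a carbon-hydrogen bond forms, a carbon-hydrogen bond breaks and a carbon-nitrogen double bond becomes a single bond: this pattern the step shares with the other members of its class, steps that start from two molecules, all from a public data set, all recomputed alike. The sorting looks at the changing bonds and at which of them share an atom, at nothing beyond in the molecules; the members hold up to 10 non-hydrogen atoms. The carbon-nitrogen molecule is neutral overall: N8 bears one hydrogen and a formal positive charge, while C1 bears a formal negative charge and has three neighbours, N8 and the two methyl carbons. C6 is double-bonded to N8, and C1-N8 is drawn as a single bond. The partner is methanol, whose C3 bears a hydroxyl group and three hydrogens, H3 among them. C3-H3 breaks and C6-H3 forms, which carries H3 from the methanol carbon to C6. C1-C3 forms, and C6-N8 drops to a single bond. At the saddle point, C1, C3, H3, C6 and N8 stand in a ring of five atoms. The two molecules end as one uncharged amine: C1 now bears a hydroxymethyl group, C6 bears the former H3, and N8 is a neutral nitrogen with one hydrogen. On geometries from B3LYP-D3(BJ)/def2-SVP throughout: electronic energies in the gas phase, with barriers from the separated molecules. At B3LYP-D3(BJ)/def2-SVP this step's barrier is 24.2 kcal/mol, at ωB97M-V/def2-TZVP 30.5 kcal/mol: a move by +6.3 kcal/mol. In its class, 78 steps computed alike, the same change comes to +3.1 kcal/mol in the median and to between +1.0 kcal/mol and +6.3 kcal/mol in eight of ten: this step lies at the upper edge of that span. The class moves by +3.1 kcal/mol in the median, by less than its allowance; on a single step the median may help or not; the barrier at ωB97M-V/def2-TZVP of a next step computed alike is estimated by its barrier at B3LYP-D3(BJ)/def2-SVP with the class's median added, give or take 3.2 kcal/mol: the sum lay that near in eight of ten or more of the steps counted. With nothing added this step's barriers at B3LYP-D3(BJ)/def2-SVP and at ωB97M-V/def2-TZVP lie 6.3 kcal/mol apart; with the median added the sum reads 27.3 kcal/mol and misses by 3.2 kcal/mol: within the allowance. This step is itself among the 78 steps counted.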